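`CCC[CH2:5][CH2:3][O:4][C:1](SC)=[S:2]`

In this reaction H5-S2 forms, H5-C5 breaks and C3-O4 breaks: `CCC[CH2:5][CH2:3][O:4][C:1](SC)=[S:2]>>CCC[CH:5]=[CH2:3].CS[C:1](=[O:4])[SH:2]`. As drawn, from left to right, this step is a Chugaev elimination.

The left side is one molecule, the xanthate `CCC[CH2:5][CH2:3][O:4][C:1](=[S:2])SC`. Its straight five-carbon chain ends in C3, a methylene carbon bonded to O4, and O4 links the chain to C1. C1 carries a methylthio group and is doubly bonded to S2. The neighbour of C3 in the chain, C5, holds H5 and one further hydrogen, and it also bears a propyl group. The right side has two molecules. One is the terminal alkene pentene `[CH2:3]=[CH:5]CCC`, with C3 as its methylene end and the propyl group on C5. The other is the dithiocarbonate `CS[C:1](=[O:4])[SH:2]`, in which C1 bears O4 as a carbonyl oxygen, the methylthio group and S2, a thiol sulfur holding the former H5. New on the product side is H5-S2, a sulfur-hydrogen bond. H5-C5 is lost from the chain, and C3-O4 breaks, which separates the two product molecules. H5 passes from C5 to S2. C5-C3 rises to a double bond, O4-C1 rises to a double bond, and C1-S2 drops to a single bond.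

The energies are electronic, in the gas phase; each reaction energy is taken between the separate, relaxed molecules of the two sides; the geometries come from B3LYP-D3(BJ)/def2-SVP and stay the same at both levels. The reaction energy of this step is 9.8 kcal/mol at B3LYP/def2-SVP, 14.7 kcal/mol at B3LYP-D3(BJ)/def2-SVP, a shift of +4.9 kcal/mol. For this class (148 counted steps), the shift has its median at +7.6 kcal/mol; +5.4 kcal/mol to +10.0 kcal/mol holds eight of ten; among those counted, this step lies under that span. As to a further step of the class, the reaction energy at B3LYP-D3(BJ)/def2-SVP is estimated as the one at B3LYP/def2-SVP plus 7.6 kcal/mol, allowing 2.4 kcal/mol, as far as that span reaches from the median; the margin tells how well the one level can stand in for the other in this class, not how accurate either is. Worked on this step, 9.8 kcal/mol plus 7.6 kcal/mol makes 17.4 kcal/mol; at B3LYP-D3(BJ)/def2-SVP the calculation gives 14.7 kcal/mol; the difference, 2.7 kcal/mol, is outside the margin.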